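Question: in the step `CN1[CH2:5][CH:9]=[C:8](c2ccccc2Cl)[CH2:7]1>>Cn1[cH:5][cH:9][c:8](-c2ccccc2Cl)[cH:7]1.[H][H]`, which bonds change, what stands at the reacting atoms, and how large is the barrier?

As drawn, a methyl group sits on the ring nitrogen, and that nitrogen is bonded to both C5 and C7; an ortho-chlorophenyl group sits on C8, directly next to C7. As drawn, from left to right, this step is a loss of dihydrogen from a five-membered ring (a 1,4-elimination across the ring).

The reactant `CN1[CH2:5][CH:9]=[C:8](c2ccccc2Cl)[CH2:7]1` is a five-membered ring of one nitrogen and four carbons, which run C5, C9, C8, C7 around the ring from the nitrogen. It holds one double bond, C9-C8. C5 and C7 are the two methylene carbons of the ring, each bearing two hydrogens, H5 on C5 and H7 on C7 among them. C9 bears one hydrogen, and C8 bears the aryl group and no hydrogen. The two reacting hydrogens, H5 and H7, sit on different carbons, and these carbons are linked through the nitrogen on one side and through C9 and C8 on the other.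

The C5-H5 bond breaks, the C7-H7 bond breaks, and H5-H7 forms, a new bond that makes the other product, `[H][H]`. The remaining hydrogen on C5, the remaining hydrogen on C7, the hydrogen on C9, the methyl group and the aryl group all stay on their atoms. The product `Cn1[cH:5][cH:9][c:8](-c2ccccc2Cl)[cH:7]1` is a pyrrole ring: C5-C9 rises to a double bond, C8-C7 rises to a double bond, and C9-C8 drops to a single bond, with C5 and C7 now bearing one hydrogen each.

In this class one molecule passes through the saddle point; level, geometries and harmonic frequencies: B3LYP-D3(BJ)/def2-SVP, gas phase; both barriers count from the reactant at its lowest located minimum. The energy that vibrations keep at absolute zero, the zero-point energy, differs between starting point and saddle point: that difference is added. A correction of -4.6 kcal/mol leads from 44.9 kcal/mol in electronic energy to 40.3 kcal/mol with zero-point energy. 159 reactions of the class are counted: their median correction is -4.6 kcal/mol, and four of five run from -5.1 kcal/mol to -4.5 kcal/mol. Taking 4.6 kcal/mol off the electronic barrier of each of these reactions gave the one with zero-point energy to within 0.5 kcal/mol in at least four cases in five: the margin to keep. Here: 40.3 kcal/mol with the median correction, 40.3 kcal/mol by the calculation: 0.0 kcal/mol apart, inside the margin.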